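The ring in `CO[C:7]1=[CH:4][CH2:6]N(C)[CH2:3]1` has five atoms, four carbons and one nitrogen, and it carries two groups: a methyl group on the nitrogen and a methoxy group on C7. C7 bears no hydrogen and is joined by the drawn double bond to C4, which bears one hydrogen. The nitrogen stands between two methylene carbons, C6 and C3. C6 is bonded to C4, and C3 is bonded to C7, the carbon with the methoxy group. The reaction as drawn is `CO[C:7]1=[CH:4][CH2:6]N(C)[CH2:3]1>>CO[c:7]1[cH:4][cH:6]n(C)[cH:3]1.[H][H]`. As drawn, from left to right, this step is a loss of dihydrogen from a five-membered ring (a 1,4-elimination across the ring).

The two hydrogens that leave are named after their carbons: H3 sits on C3 and H6 sits on C6. Each of these two carbons bears a second hydrogen, and that one stays in place on both sides of the arrow. C3-H3 breaks and H6-C6 breaks. H6-H3 forms, and this new bond makes the dihydrogen `[H][H]`. Within the ring, three carbon-carbon bonds change. C6-C4 rises to a double bond, C7-C3 rises to a double bond, and C4-C7 drops to a single bond. The two ring bonds to nitrogen, the bond from nitrogen to its methyl group and the bond from C7 to the methoxy oxygen stay single bonds as drawn on both sides. The product `CO[c:7]1[cH:4][cH:6]n(C)[cH:3]1` is a pyrrole: its ring holds the same five atoms, now with two carbon-carbon double bonds, and C6, C4 and C3 each bear one hydrogen.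

In this class one molecule passes through the saddle point; level, geometries and harmonic frequencies: B3LYP-D3(BJ)/def2-SVP; an ideal gas, 298.15 K, 1 atm; barriers count from the reactant at its lowest located minimum. The Gibbs free energy of activation is the electronic barrier plus the changes in zero-point energy and thermal enthalpy, plus the entropy term, which is minus the temperature times the change in entropy. 48.1 kcal/mol in electronic energy, 43.9 kcal/mol in free energy: a correction of -4.2 kcal/mol. Over 159 counted reactions of the class: a median of -4.1 kcal/mol, -4.8 kcal/mol to -3.7 kcal/mol for four in five; here it lies inside that range. A margin of 0.7 kcal/mol around the electronic barrier less 4.1 kcal/mol took in at least four in five of these reactions: keep it for a further reaction. What the median correction gives here, 44.0 kcal/mol, misses the computed 43.9 kcal/mol by 0.1 kcal/mol: inside the margin.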